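Exam question: follow the reaction of the two molecules below along its path, from the reactant end to the product end, and state which bonds change and how high the barrier is.

The ring of `COC(=O)[c:6]1c(=O)o[cH:5][cH:4][cH:1]1` has six atoms. C6 carries the methyl ester group and is bonded to the ring carbonyl carbon, while C5 is bonded to the ring oxygen. C1 stands between C6 and C4, and C4 stands between C1 and C5; both carry hydrogen. In `CCS[CH:8]=[CH2:7]`, C8 carries the sulfur of the ethyl sulfide group and C7 is the methylene end. The step as drawn is `COC(=O)[c:6]1c(=O)o[cH:5][cH:4][cH:1]1.CCS[CH:8]=[CH2:7]>>CCS[C@@H:8]1[C@@:6]2(C(=O)OC)C(=O)O[C@H:5]([CH:4]=[CH:1]2)[CH2:7]1`. The step drawn here, read from left to right, is a Diels-Alder reaction of a 2-pyrone with an alkene.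

Comparing the two sides of the arrow, C6-C8 forms and C5-C7 forms. The links therefore join the ester-bearing carbon to the sulfur-bearing carbon, and the oxygen-bearing carbon to the methylene end. As drawn, C8-C7 drops to a single bond, C6-C1 drops to a single bond, C4-C5 drops to a single bond, and C1-C4 rises to a double bond. The drawn product, `CCS[C@H:8]1[CH2:7][C@H:5]2[CH:4]=[CH:1][C@:6]1(C(=O)OC)C(=O)O2`, keeps the ester group on C6 and the ethyl sulfide group on C8, and C5 keeps its ring oxygen.

Following the path needs two conventions. The level is B3LYP-D3(BJ)/def2-SVP in the gas phase and the energies are given in electronic energy, unless something else is named; a barrier is counted from the complex of the two partners. Bond orders are Wiberg bond orders in the IAO basis and charges are IAO charges.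

The atoms to watch are the pairs C5 and C7, and C6 and C8. At 25% of the stretch of the path in which the bonds change the electronic energy at B3LYP-D3(BJ)/def2-SVP in the gas phase is 17.3 kcal/mol above the complex of the two partners, with C6-C8 at 2.91 Å (bond order 0.11), C5-C7 at 1.99 Å (0.44).

Where does the transition state lie? The transition state lies at 30% of the stretch of the path in which the bonds change. The climb to it comes out as an 18.0 kcal/mol barrier in electronic energy above the complex of the two partners at B3LYP-D3(BJ)/def2-SVP in the gas phase, and right beside it stands a 22.2 kcal/mol barrier in electronic energy above the complex of the two partners at ωB97M-V/def2-TZVP//B3LYP-D3(BJ)/def2-SVP in the gas phase.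

Which of the two new bonds has come further at the transition state? C5-C7 is further along than C6-C8 at the transition state. How far have the bond changes come at this point? Judged by how far the bond changes have come at the transition state, 36% on average (under 40% early, over 60% late), the transition state is early; the per cent of the stretch says where it lies on the way, which is another measure.

Do C5-C7 and C6-C8 change together or one after the other? Along the path C5-C7 changes before C6-C8. The path runs in one stage. At which point of the stretch does each new bond reach the middle of its change? C5-C7 reaches half of its change at 28% of the stretch of the path in which the bonds change, and C6-C8 reaches half of its change at 69% of that stretch.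

The atoms to watch now are C6 and C8. At 99% of the stretch of the path in which the bonds change the electronic energy at B3LYP-D3(BJ)/def2-SVP in the gas phase is 2.1 kcal/mol below the complex of the two partners, with C6-C8 at 1.76 Å (bond order 0.83), C5-C7 at 1.54 Å (0.97). At 99% of that stretch the path is not yet at its end: the energy there lies 14.0 kcal/mol above the minimum at the product end of the path. The calculation finds a reaction energy in electronic energy between the minima at the two ends of the path at B3LYP-D3(BJ)/def2-SVP in the gas phase that comes to -16.1 kcal/mol. B3LYP-D3(BJ)/def2-SVP puts this step's reaction energy too high: on the same geometries ωB97M-V/def2-TZVP gives -23.9 kcal/mol.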